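`CCC(=O)[C@:5]1(C)[CH:9]=[CH:3][CH2:6][S:7]1(=O)=O>>CCC(=O)/[C:5](C)=[CH:9]/[CH:3]=[CH2:6].O=[S:7]=O`

`COc1ccc([C@:5]2(C)[CH:9]=[CH:3][CH2:6][S:7]2(=O)=O)cc1>>COc1ccc(/[C:5](C)=[CH:9]/[CH:3]=[CH2:6])cc1.O=[S:7]=O`

The pair shown is made of two reactions of a single class: from left to right as drawn, a cheletropic loss of sulfur dioxide from a 3-sulfolene to a diene each time.

One group on C5 is the single change between the two structures: the propanoyl member carries a propanoyl group there, and the 4-methoxyphenyl member carries a 4-methoxyphenyl group. In the propanoyl member, the carbonyl carbon of the group is bonded to C5, and the carbonyl oxygen and the ethyl chain stand beyond it. In the 4-methoxyphenyl member, a carbon of the benzene ring is bonded to C5, and the methoxy group stands on the ring carbon opposite.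

The left-hand side of each reaction is one molecule, a five-membered ring with a sulfur that carries two oxygens. Its ring atoms are, in order, C5, C9, C3, C6 and S7, and the ring double bond lies between C9 and C3.

The right-hand side is two molecules: sulfur dioxide, made of S7 and its two oxygens, and an open-chain diene with C5, C9, C3 and C6 in a row. The C5-S7 and C6-S7 bonds break, and the ring is gone. C5-C9 rises to a double bond, C3-C6 rises to a double bond, and C9-C3 drops to a single bond.

The changed group therefore sits on an atom whose bonds change, on both sides of the arrow. On the right-hand side, that atom is the end carbon of the diene.

Reactants and products keep the structures optimised at B3LYP-D3(BJ)/def2-SVP, at whichever level their energy is computed; what is compared throughout is the electronic reaction energy in the gas phase; a reaction energy is, for both members, the difference between the separate, relaxed molecules of the two sides, left-hand side subtracted from right-hand side; two reaction energies within 1.0 kcal/mol of each other are too close to call; otherwise the more negative one is named as the lower.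

At B3LYP-D3(BJ)/def2-SVP the reaction energy of the propanoyl member is 5.5 kcal/mol and that of the 4-methoxyphenyl member 6.6 kcal/mol, so that the propanoyl member lies 1.1 kcal/mol lower.

The reaction energies at B3LYP-D3(BJ)/def2-TZVP are 7.8 kcal/mol (the propanoyl member) and 8.5 kcal/mol (the 4-methoxyphenyl member), 0.7 kcal/mol from each other: no lower member is named.

The difference, the 4-methoxyphenyl member's reaction energy less the propanoyl member's, is itself a reaction energy: that of a formal exchange, the 4-methoxyphenyl member's reaction run forwards and the propanoyl member's run backwards.

The propanoyl member's reaction energy shifts by +2.3 kcal/mol between B3LYP-D3(BJ)/def2-SVP and B3LYP-D3(BJ)/def2-TZVP; the 4-methoxyphenyl member's shifts by +1.9 kcal/mol; that takes the difference from +1.1 kcal/mol to +0.7 kcal/mol: a change of 0.4 kcal/mol.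

For 397 pairs from 293 reactions of the class, 0.5 kcal/mol is the median size of a difference's change, 4.3 kcal/mol that of a reaction energy's shift; in eight pairs out of ten the change is 1.1 kcal/mol or less; of 300 pairs with a lower member at B3LYP-D3(BJ)/def2-SVP, that member is still the lower at B3LYP-D3(BJ)/def2-TZVP in 274, the other one in none, and the call is too close in 26; that count includes this pair.

Given a further pair from this class, no correction is applied: the difference at B3LYP-D3(BJ)/def2-SVP is taken over at B3LYP-D3(BJ)/def2-TZVP, and eight times out of ten that misses by 1.1 kcal/mol or less; the lower member stays the lower in 274 of 300 pairs that can be ranked; one reaction energy alone shifts by 4.3 kcal/mol in the median, at least double the 0.5 kcal/mol of a difference; the 1.1 kcal/mol reflects how the differences scatter, not how accurate either level is.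

Carried over unchanged, this pair's difference would be off by 0.4 kcal/mol, within the 1.1 kcal/mol allowed; the propanoyl member lies lower at B3LYP-D3(BJ)/def2-SVP, while at B3LYP-D3(BJ)/def2-TZVP no lower member can be named.

How often such an estimate holds was counted on some computed cases of the class; for further cases it may hold less often.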